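For the step `C[C@@H](O)[CH2:1][CH:4]=O>>C[C@@H](O)[CH:1]=[C:4]=O.[H][H]`, what barrier do two kinds of calculation give on one set of geometries, and what is to be allowed for on a next step of its class?

The reactant `C[C@@H](O)[CH2:1][CH:4]=O` is an aldehyde that also carries a hydroxyl group. An aldehyde group sits at one reacting atom: C4 bears the carbonyl oxygen and H4. Next to it stands C1, a methylene carbon that bears H1 and a second hydrogen. C1 is also joined to a stereocentre, the carbon that carries the hydroxyl group and the methyl group. The hydroxyl oxygen is thus two carbons away from C4, and the reacting atoms are C1, C4 and the two hydrogens on them. A class means here the same pattern of bonds that form, break or change their order, between the same elements; its members are steps of two public data sets, computed anew.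

One molecule gives two here, and both hydrogens come from neighbouring carbons. At the methylene carbon, C1-H1 breaks. At the aldehyde carbon, C4-H4 breaks. H1-H4 forms in the same step, and the two hydrogens leave as the hydrogen molecule `[H][H]`. The other product, `C[C@@H](O)[CH:1]=[C:4]=O`, is a ketene. In it, C1-C4 rises to a double bond. C1 now bears one hydrogen and the stereocentre, while C4 bears no hydrogen and holds just its oxygen and C1, with a double bond to each. The carbon-oxygen bond is drawn double on both sides, and the stereocentre with its hydroxyl and methyl groups is drawn alike on both sides. At the saddle point the reacting atoms C1, C4, H4 and H1 form a ring of four atoms.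

Gas phase, electronic energies, barriers from the minimum at the reactant end of the path; the geometries come from B3LYP-D3(BJ)/def2-SVP. Between B3LYP/def2-SVP and B3LYP-D3(BJ)/def2-SVP this step's barrier moves by -0.5 kcal/mol: from 83.0 kcal/mol to 82.5 kcal/mol. The class's own record, 89 steps computed alike: a median move of -0.6 kcal/mol, eight of ten from -1.2 kcal/mol to -0.2 kcal/mol: this step lies inside that span. The barrier at B3LYP/def2-SVP with the class's median added came within 0.6 kcal/mol of the barrier at B3LYP-D3(BJ)/def2-SVP in eight of ten or more of these steps: allow for as much on a next step of the class. This step's own sum, 82.4 kcal/mol, misses its barrier at B3LYP-D3(BJ)/def2-SVP by 0.1 kcal/mol: within the allowance; taken as it is, the barrier at B3LYP/def2-SVP misses that at B3LYP-D3(BJ)/def2-SVP by 0.5 kcal/mol; this step is one of the 89 steps counted.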